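The groups next to the reacting atoms can be read off the drawn reaction `FC(F)(F)/[CH:4]=[CH:7]/[CH:3]=[CH2:5].FC[CH:6]=[O:1]>>FC[C@H:6]1[C@@H:4](C(F)(F)F)[CH:7]=[CH:3][CH2:5][O:1]1`. A trifluoromethyl group sits on C4, at one end of the diene, and the other end, C5, is a methylene. A fluoromethyl group sits on C6, the carbonyl carbon, which is double-bonded to O1. As drawn, from left to right, this step is a hetero-Diels-Alder reaction of a diene with a heterodienophile. Two bonds form, C4-C6 and C5-O1. C7-C3 rises to a double bond, C4-C7 and C3-C5 drop to single bonds, and C6-O1 drops to a single bond. The new ring holds six atoms: O1, C5, C3, C7, C4 and C6.

The forecaster reasoned that the pull of the fluoromethyl group would activate the aldehyde. It reasoned that the trifluoromethyl group on C4 would drain electron density from the very atom that must attack C6. Both partners should then be electron-poor, and the frontier orbital match should be weak. A barrier clearly above that of a well-matched pair would be expected from these structures. The forecaster judged that exchanging one carbon-carbon pi bond and one carbon-oxygen pi bond for two new sigma bonds would release energy. It expected less release than in an all-carbon ring closure because the carbonyl pi bond should be strong. The forecaster concluded that the step would run moderately downhill.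

Now the energies. The level is ωB97M-V/def2-TZVP//B3LYP-D3(BJ)/def2-SVP in the gas phase, the energies are given in electronic energy and a barrier is counted from the separated molecules, unless something else is named. The calculation gives a barrier of 23.6 kcal/mol above the separated molecules, in electronic energy at ωB97M-V/def2-TZVP//B3LYP-D3(BJ)/def2-SVP in the gas phase. The blind forecast of 29.0 kcal/mol for the barrier in electronic energy above the separated molecules at ωB97M-V/def2-TZVP//B3LYP-D3(BJ)/def2-SVP in the gas phase was 5.4 kcal/mol too high.

The partners also form a complex, and that second zero yields a barrier of 25.4 kcal/mol above the complex of the two partners, in electronic energy at ωB97M-V/def2-TZVP//B3LYP-D3(BJ)/def2-SVP in the gas phase. Counted from the complex of the two partners the barrier in electronic energy at B3LYP-D3(BJ)/def2-SVP in the gas phase is 4.4 kcal/mol higher than counted from the separated molecules. Keep basis-set superposition in mind: with a double-zeta basis, partners that sit close use each other's basis functions, so the complex and the saddle point both come out a few kcal/mol too low relative to the separated molecules.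

Next comes the level of theory. Keeping the structures of the saddle point and of the minima on both sides as B3LYP-D3(BJ)/def2-SVP gave them, the barrier in electronic energy above the separated molecules in the gas phase is 16.5 kcal/mol at B3LYP-D3(BJ)/def2-SVP, 24.5 kcal/mol at B3LYP/6-31G(d), 21.6 kcal/mol at M06-2X/6-311+G(d,p), 26.0 kcal/mol at ωB97X-D/def2-TZVP and 23.6 kcal/mol at ωB97M-V/def2-TZVP. Level by level, set against B3LYP-D3(BJ)/def2-SVP, B3LYP/6-31G(d)//B3LYP-D3(BJ)/def2-SVP raises the barrier, counted from the separated molecules, by 8.0 kcal/mol; both barriers are in electronic energy in the gas phase. In the same way, set against B3LYP-D3(BJ)/def2-SVP, M06-2X/6-311+G(d,p)//B3LYP-D3(BJ)/def2-SVP raises the barrier, counted from the separated molecules, by 5.1 kcal/mol; both barriers are in electronic energy in the gas phase. The third comparison runs alike: set against B3LYP-D3(BJ)/def2-SVP, ωB97X-D/def2-TZVP//B3LYP-D3(BJ)/def2-SVP raises the barrier, counted from the separated molecules, by 9.5 kcal/mol; both barriers are in electronic energy in the gas phase.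

Solvent models come last. For acetonitrile, the barrier, counted from the separated molecules, rises by 1.2 kcal/mol on the way from the gas phase into a conductor-like polarizable continuum model of acetonitrile, at B3LYP-D3(BJ)/def2-SVP, in electronic energy. With the second acetonitrile model, the barrier, counted from the separated molecules, moves by 0.7 kcal/mol on the way from the gas phase into the SMD (solvation model based on density) continuum model of acetonitrile, at B3LYP-D3(BJ)/def2-SVP, in electronic energy: the two values count as about the same. For toluene, the barrier, counted from the separated molecules, moves by 0.7 kcal/mol on the way from the gas phase into a conductor-like polarizable continuum model of toluene, at B3LYP-D3(BJ)/def2-SVP, in electronic energy: the two values count as about the same. With the second toluene model, the barrier, counted from the separated molecules, moves by 0.7 kcal/mol on the way from the gas phase into the SMD (solvation model based on density) continuum model of toluene, at B3LYP-D3(BJ)/def2-SVP, in electronic energy: the two values count as about the same.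

The step ends in the ring `FC[C@@H]1OCC=C[C@@H]1C(F)(F)F`. It has a reaction energy of -28.4 kcal/mol between the separate, relaxed molecules of the two sides, in electronic energy at ωB97M-V/def2-TZVP//B3LYP-D3(BJ)/def2-SVP in the gas phase. The blind forecast of -17.0 kcal/mol for the reaction energy in electronic energy between the separate, relaxed molecules of the two sides at ωB97M-V/def2-TZVP//B3LYP-D3(BJ)/def2-SVP in the gas phase was 11.4 kcal/mol too high. The path shows a reaction energy of -24.4 kcal/mol between the minima at the two ends of the path, in electronic energy at ωB97M-V/def2-TZVP//B3LYP-D3(BJ)/def2-SVP in the gas phase. The geometry's own calculation shows a reaction energy of -22.8 kcal/mol between the minima at the two ends of the path, in electronic energy at B3LYP-D3(BJ)/def2-SVP in the gas phase.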